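Question: for the cycloaddition `Cl/[CH:1]=[CH:9]/[CH:5]=[CH2:3].COC(=O)[C:7](Br)=[CH2:4]>>COC(=O)[C@@:7]1(Br)[CH2:3][CH:5]=[CH:9][C@H:1](Cl)[CH2:4]1`, how high is the barrier, and how far does that number depend on the level at which the energy is evaluated?

Two bonds have to be made, and both are carbon-carbon bonds between the two molecules: C3-C7 forms and C1-C4 forms. C3 and C1 are the two ends of the four-carbon chain of `Cl/[CH:1]=[CH:9]/[CH:5]=[CH2:3]`, with the chlorine on C1. C7 and C4 are the two alkene carbons of `COC(=O)[C:7](Br)=[CH2:4]`, where C7 carries both the bromine and the ester group and C4 is the methylene end. No bond is broken outright. C3-C5 drops to a single bond, C9-C1 drops to a single bond, and C7-C4 drops to a single bond, while C5-C9 rises to a double bond. The product `COC(=O)[C@@]1(Br)CC=C[C@H](Cl)C1` is a cyclohexene. At the saddle point the reacting atoms form a ring of six atoms, the chain is s-cis, and the approach is exo.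

What does this reorganisation cost, and what does it give back? For the energies a convention is needed: the level is B3LYP-D3(BJ)/def2-SVP in the gas phase and the energies are given in electronic energy, unless something else is named; a barrier is counted from the separated molecules. The saddle point and the minima on both sides were optimised at this level, and every other level is a single point on those structures. The optimisation level yields a barrier in electronic energy above the separated molecules at B3LYP-D3(BJ)/def2-SVP in the gas phase that comes to 11.4 kcal/mol. Across the whole step it yields a reaction energy of -49.5 kcal/mol in electronic energy between the separate, relaxed molecules of the two sides at B3LYP-D3(BJ)/def2-SVP in the gas phase.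

Which number appears when the same basis set is kept? The single points find a barrier in electronic energy above the separated molecules at B3LYP/def2-SVP//B3LYP-D3(BJ)/def2-SVP in the gas phase that comes to 22.8 kcal/mol. Set against the starting value, in electronic energy in the gas phase, the change from B3LYP-D3(BJ)/def2-SVP to B3LYP/def2-SVP//B3LYP-D3(BJ)/def2-SVP raises the barrier, counted from the separated molecules, by 11.4 kcal/mol.

Next comes the other basis set. Here the result is a barrier in electronic energy above the separated molecules at B3LYP-D3(BJ)/def2-TZVP//B3LYP-D3(BJ)/def2-SVP in the gas phase that comes to 15.3 kcal/mol. As for the difference, in electronic energy in the gas phase, the change from B3LYP-D3(BJ)/def2-SVP to B3LYP-D3(BJ)/def2-TZVP//B3LYP-D3(BJ)/def2-SVP raises the barrier, counted from the separated molecules, by 3.9 kcal/mol.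

Two further levels remain. One of them gives a barrier in electronic energy above the separated molecules at PBE0-D3(BJ)/def2-TZVP//B3LYP-D3(BJ)/def2-SVP in the gas phase that comes to 12.8 kcal/mol. Here in electronic energy in the gas phase, the change from B3LYP-D3(BJ)/def2-SVP to PBE0-D3(BJ)/def2-TZVP//B3LYP-D3(BJ)/def2-SVP raises the barrier, counted from the separated molecules, by 1.3 kcal/mol. The remaining one puts the step at a barrier in electronic energy above the separated molecules at M06-2X/def2-TZVP//B3LYP-D3(BJ)/def2-SVP in the gas phase that comes to 17.4 kcal/mol. For that comparison, in electronic energy in the gas phase, the change from B3LYP-D3(BJ)/def2-SVP to M06-2X/def2-TZVP//B3LYP-D3(BJ)/def2-SVP raises the barrier, counted from the separated molecules, by 6.0 kcal/mol.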